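`COC(=O)[c:4]1o[cH:5][cH:7][cH:1]1.COC(=O)OC[CH:8]=[O:6]`

Look at the two molecules as drawn. The five-membered ring holds one oxygen, and C4 and C5 are the two carbons bonded to it. C4 carries the methyl ester group, while C5 carries a hydrogen. In the partner, C8 is the aldehyde carbon, doubly bonded to O6; it carries a hydrogen and a methylene group, whose oxygen leads on to a methyl carbonate group.

Here is the step: `COC(=O)[c:4]1o[cH:5][cH:7][cH:1]1.COC(=O)OC[CH:8]=[O:6]>>COC(=O)OC[C@@H:8]1[C@@H:5]2O[C@@:4](C(=O)OC)([CH:1]=[CH:7]2)[O:6]1`.

The step drawn here, read from left to right, is a hetero-Diels-Alder reaction of a diene with a heterodienophile.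

What must change? Two bonds form, C5-C8 and C4-O6. C7-C1 rises to a double bond, and C5-C7, C1-C4 and C8-O6 each drop to a single bond.

The saddle point and the minima on both sides were optimised at B3LYP-D3(BJ)/def2-SVP. At that saddle point the reacting atoms form a ring of six atoms, and the shape is exo. Every other level you meet today is a single point on those geometries.

So what is open? How high is the barrier, what is the reaction energy, and how much do those numbers depend on the level?

Start with the level of the geometry. The setting, unless another is named: electronic energy, B3LYP-D3(BJ)/def2-SVP, the gas phase, with a barrier measured from the separated molecules.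

There you find a 23.4 kcal/mol barrier at B3LYP-D3(BJ)/def2-SVP in the gas phase, in electronic energy, above the separated molecules. Across the two sides, the calculation gives a reaction energy of 8.7 kcal/mol at B3LYP-D3(BJ)/def2-SVP in the gas phase, in electronic energy, between the separate, relaxed molecules of the two sides.

Now the single points. Begin with B3LYP/6-31G(d). Here the step has a 28.9 kcal/mol barrier at B3LYP/6-31G(d)//B3LYP-D3(BJ)/def2-SVP in the gas phase, in electronic energy, above the separated molecules. Its two sides stand apart by a reaction energy of 17.2 kcal/mol at B3LYP/6-31G(d)//B3LYP-D3(BJ)/def2-SVP in the gas phase, in electronic energy, between the separate, relaxed molecules of the two sides. What is the shift? In electronic energy in the gas phase, the change from B3LYP-D3(BJ)/def2-SVP to B3LYP/6-31G(d)//B3LYP-D3(BJ)/def2-SVP raises the barrier, counted from the separated molecules, by 5.5 kcal/mol.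

Keep that basis set and turn to M06-2X/6-31G(d). You now read a 22.7 kcal/mol barrier at M06-2X/6-31G(d)//B3LYP-D3(BJ)/def2-SVP in the gas phase, in electronic energy, above the separated molecules. For the two sides there is a reaction energy of 1.5 kcal/mol at M06-2X/6-31G(d)//B3LYP-D3(BJ)/def2-SVP in the gas phase, in electronic energy, between the separate, relaxed molecules of the two sides. And the shift? In electronic energy in the gas phase, the change from B3LYP-D3(BJ)/def2-SVP to M06-2X/6-31G(d)//B3LYP-D3(BJ)/def2-SVP moves the barrier, counted from the separated molecules, by 0.7 kcal/mol: the two values count as about the same.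

Next take PBE0-D3(BJ)/def2-SVP, which uses the basis set of the geometry's level. The step shows a 19.6 kcal/mol barrier at PBE0-D3(BJ)/def2-SVP//B3LYP-D3(BJ)/def2-SVP in the gas phase, in electronic energy, above the separated molecules. Between its two sides lies a reaction energy of 1.5 kcal/mol at PBE0-D3(BJ)/def2-SVP//B3LYP-D3(BJ)/def2-SVP in the gas phase, in electronic energy, between the separate, relaxed molecules of the two sides. In electronic energy in the gas phase, the change from B3LYP-D3(BJ)/def2-SVP to PBE0-D3(BJ)/def2-SVP//B3LYP-D3(BJ)/def2-SVP lowers the barrier, counted from the separated molecules, by 3.8 kcal/mol.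

What happens with the other basis set, at PBE0-D3(BJ)/def2-TZVP? You get a 22.3 kcal/mol barrier at PBE0-D3(BJ)/def2-TZVP//B3LYP-D3(BJ)/def2-SVP in the gas phase, in electronic energy, above the separated molecules. The two sides come out with a reaction energy of 6.9 kcal/mol at PBE0-D3(BJ)/def2-TZVP//B3LYP-D3(BJ)/def2-SVP in the gas phase, in electronic energy, between the separate, relaxed molecules of the two sides. In electronic energy in the gas phase, the change from B3LYP-D3(BJ)/def2-SVP to PBE0-D3(BJ)/def2-TZVP//B3LYP-D3(BJ)/def2-SVP lowers the barrier, counted from the separated molecules, by 1.1 kcal/mol.

The last level uses that basis set too, and the calculation there yields a 24.5 kcal/mol barrier at ωB97M-V/def2-TZVP//B3LYP-D3(BJ)/def2-SVP in the gas phase, in electronic energy, above the separated molecules. For the two sides you have a reaction energy of 4.9 kcal/mol at ωB97M-V/def2-TZVP//B3LYP-D3(BJ)/def2-SVP in the gas phase, in electronic energy, between the separate, relaxed molecules of the two sides. In electronic energy in the gas phase, the change from B3LYP-D3(BJ)/def2-SVP to ωB97M-V/def2-TZVP//B3LYP-D3(BJ)/def2-SVP raises the barrier, counted from the separated molecules, by 1.1 kcal/mol.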